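In the reactant, `Oc1cc2c(C([C@@](CO2)(c2cc(c(OC)[c:5]c2OC[CH:2]=[CH2:3])CC=C(C)C)O)=O)cc1`, C5 is a ring carbon drawn with an unpaired electron and without a hydrogen. One neighbour of C5 bears the methoxy group; the other bears the allyloxy group, whose chain runs from oxygen through a methylene to C2, which is double-bonded to the terminal methylene carbon C3. Further round the ring stand a carbon chain with a second double bond and a fused ring system carrying hydroxyl and ketone groups; neither is drawn as changing. The product is `[C@@]1(c2c3[c:5](c(OC)c(CC=C(C)C)c2)[CH2:3][CH:2]CO3)(C(=O)c2c(cc(cc2)O)OC1)O`. Comparing the two drawings, C3-C5 forms, C3-C2 becomes single, and the unpaired electron is drawn on C2. This is a six-membered ring closure by an aryl radical on an allyl group.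

What does the double bond look like in the reactant, and how close do C3 and C5 stand at the transition state? The reactant has a C3-C2 distance of 1.32 Å at the path's start. The transition state shows C3-C5 at 2.28 Å in the transition state, beside C3-C2 at 1.35 Å in the transition structure. And in the product? There the computed structure shows C3-C5 measuring 1.51 Å in the path's last minimum and a C3-C2 distance of 1.48 Å in the path's last minimum.

How high is the barrier to forming this bond, and where does the step finish in energy? For the energies, barriers count from the reactant-side minimum, as gas-phase electronic energy. OrbMol v2 (a neural network potential) gave the energies and coordinates. The ring closure has a barrier that comes to 6.7 kcal/mol. For the step as a whole, the calculation finds a reaction energy that comes to -36.0 kcal/mol between the two end minima. The barrier is that of one starting conformer. The potential imitates ωB97M-V with def2-TZVPD.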